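How does this ketene take up trifluoroacetaldehyde, and how far does the barrier of that step differ from one surrounding to the next?

Start with what is drawn: `C[C:5](=[O:9])[C:1](c1cccnc1)=[C:10]=[O:6].FC(F)(F)[CH:8]=[O:2]>>C[C:5]1=[C:1](c2cccnc2)[C:10](=[O:6])[O:2][C@@H:8](C(F)(F)F)[O:9]1`. In the ketene, C1 bears the pyridine ring and is bonded to two further carbons. One of them is C10, the central atom of the ketene, which carries O6 by a double bond. The other is C5, the carbonyl carbon of an acetyl group, which carries the methyl group and O9. Read along the skeleton and you meet a chain of four atoms, O9, C5, C1 and C10, with a double bond at each end and a single bond between them. In the aldehyde, C8 bears one hydrogen and the trifluoromethyl group, and a double bond joins it to O2. That is a unit of two atoms.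

Now set the product beside them: `C[C:5]1=[C:1](c2cccnc2)[C:10](=[O:6])[O:2][C@@H:8](C(F)(F)F)[O:9]1`. Its ring has six members, four carbons and two oxygens. Walk around it: C5, C1, C10, O2, C8, O9, and back to C5. The chain of four atoms is still there, and the two atoms of the aldehyde bridge its ends. O9-C8 forms, and C10-O2 forms. C8 now carries two ring oxygens, along with its hydrogen and the trifluoromethyl group. Inside the chain the double bonds have moved to the middle: C5-C1 rises to a double bond, while the two outer bonds of the chain each drop to a single bond. C5 keeps the methyl group, C1 keeps the pyridine ring, and O6 remains on C10 as a carbonyl oxygen, drawn with a double bond on both sides of the arrow. All of this is one step, with one saddle point between the complex of the two partners and the product. How high is that saddle point?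

Energies are electronic, at B3LYP-D3(BJ)/def2-SVP; the barrier is counted from the complex of the two partners; each number in a solvent rests on single points at the gas-phase geometries and is set against the gas phase; 0.5 kcal/mol or less counts as about the same. For this step the calculation arrives at a barrier of 8.5 kcal/mol in the gas phase. In the conductor-like model acetonitrile lowers the barrier by 0.4 kcal/mol and toluene lowers it by 0.2 kcal/mol: both count as about the same as in the gas phase. In SMD acetonitrile lowers the barrier by 0.8 kcal/mol and toluene lowers it by 0.4 kcal/mol: the second counts as about the same as in the gas phase. For each solvent the two continuum models, the conductor-like one and SMD, give barriers within 0.5 kcal/mol of each other. Charges are IAO charges. The labelled atoms are C1, C10 and O6 of the ketene, C5 and O9 of the acetyl group, and C8 and O2 of the aldehyde; at them O9-C8 forms, C10-O2 forms, C5-C1 rises to a double bond, O9-C5 drops to a single bond, C1-C10 drops to a single bond and C8-O2 drops to a single bond. At the transition state the labelled atoms bear about as much charge, signs aside, as at the reactant end of the path. In every 100 steps computed alike whose labelled atoms bear about as much charge, signs aside, at the transition state, acetonitrile in the conductor-like model lowers the barrier in 47, raises it in 18 and leaves it about the same in 35: this step belongs to the 35 with about the same barrier; in SMD acetonitrile lowers this step's barrier.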